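`O=C1CC[N+:6](=[CH2:4])[N-:9]1.O=C(C(F)(F)F)[CH:7]=[CH2:8]>>O=C1CC[N:6]2[CH2:4][C@H:7](C(=O)C(F)(F)F)[CH2:8][N:9]12`

`O=C1CC[N+:6](=[CH2:4])[N-:9]1.C1CC1[CH:7]=[CH2:8]>>O=C1CC[N:6]2[CH2:4][C@H:7](C3CC3)[CH2:8][N:9]12`

The pair shown is made of two reactions of a single class: each time, from left to right as drawn, a 1,3-dipolar cycloaddition of an azomethine imine to an alkene.

The trifluoroacetyl member and the cyclopropyl member have one and the same azomethine imine on the left-hand side. Its five-membered ring holds a carbonyl group, two methylene groups and two adjacent nitrogen atoms. N6 carries a positive formal charge and a double bond to the exocyclic methylene carbon C4; N9 carries a negative formal charge and is bonded to the carbonyl carbon. The other molecule on the left-hand side of each member is an alkene with one substituent, in which C7 is double-bonded to the terminal methylene carbon C8. The right-hand side of each member is a single neutral molecule, a bicycle in which two five-membered rings share a nitrogen-nitrogen bond. The new ring is made up of N6, C4, C7, C8 and N9. Two bonds form, C4-C7 and N9-C8. C4-N6 drops to a single bond, C7-C8 drops to a single bond, and the formal charges on N6 and N9 are gone. The one group that is changed stands on C7: trifluoroacetyl, attached through its carbonyl carbon, in the trifluoroacetyl member; cyclopropyl, attached through a carbon of its three-membered ring, in the cyclopropyl member. On the left-hand side the group sits directly on an alkene carbon, an atom whose bonds change. On the right-hand side it sits on that same atom, C7, now a ring carbon bonded to C4 and C8. C4 and C8 stand next to the atom bearing the group, and N6 and N9 further off.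

Either member's reaction energy is a difference between the separate, relaxed molecules of the two sides: right-hand side less left-hand side; two reaction energies within 1.0 kcal/mol of each other are too close to call; otherwise the more negative one is named as the lower; neither the kind of energy nor the level changes: each number is an electronic reaction energy at B3LYP-D3(BJ)/def2-SVP; structures are not part of the comparison: reactants and products are the gas-phase ones in both media.

In the gas phase the trifluoroacetyl member shows a reaction energy of -41.7 kcal/mol, the cyclopropyl member one of -41.8 kcal/mol; neither is named as the lower, since 0.1 kcal/mol is too close to call.

The reaction energies in a conductor-like polarizable continuum model of acetonitrile are -34.2 kcal/mol (the trifluoroacetyl member) and -35.3 kcal/mol (the cyclopropyl member); the two differ by 1.1 kcal/mol, with the cyclopropyl member the lower.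

On paper, the cyclopropyl member's reaction forwards and the trifluoroacetyl member's backwards add up to an exchange, whose energy is the cyclopropyl member's reaction energy less the trifluoroacetyl member's.

The trifluoroacetyl member's reaction energy shifts by +7.5 kcal/mol between the gas phase and the conductor-like model of acetonitrile; the cyclopropyl member's shifts by +6.5 kcal/mol; with its sign, the difference is -0.1 kcal/mol before and -1.1 kcal/mol after the change, 1.0 kcal/mol apart.

From 146 reactions of this class 113 pairs were formed and counted: a reaction energy shifts by 4.2 kcal/mol in the median, a difference by 1.0 kcal/mol (sizes only); eight in ten differences change by 1.7 kcal/mol at most; 82 pairs can be ranked in the gas phase, and in the conductor-like model of acetonitrile the ranking is unchanged in 71, reversed in 1 and lost, as too close, in 10; the pairs counted for the class include this pair.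

If a pair is a new one of this class, take the difference in the conductor-like model of acetonitrile to be its value in the gas phase: within 1.7 kcal/mol of that value eight times out of ten; of the 82 ranked pairs the ranking survives in 71; a difference changes by 1.0 kcal/mol in the median, a reaction energy on its own shifts by 4.2 kcal/mol: at least twice as much; the accuracy of the continuum model is not what these counts test.

For this pair the rule is off by 1.0 kcal/mol, a miss within the 1.7 kcal/mol that covers eight pairs in ten; the call is too close in the gas phase; in the conductor-like model of acetonitrile the lower reaction energy belongs to the cyclopropyl member.

How often such an estimate holds was counted on some computed cases of the class; for further cases it may hold less often.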